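What changes in this step, bond by bond, and what does its barrier come to in two kinds of calculation?

Start with the groups around the reacting atoms. In `COC(=O)[C:9](C#N)=[N+:8]=[N-:7]` the carbon C9 carries an ester group and a cyano group and is doubly bonded to N8, which bears the positive formal charge, while the end atom N7 bears the negative one. In `CO[C:1]#[C:5]C` the triple bond joins C1, which carries a methoxy group, to C5, which carries a methyl group. The whole step is drawn as `COC(=O)[C:9](C#N)=[N+:8]=[N-:7].CO[C:1]#[C:5]C>>COC(=O)[C@:9]1(C#N)[N:8]=[N:7][C:1](OC)=[C:5]1C`. As drawn, from left to right, this step is a 1,3-dipolar cycloaddition of a diazo compound to an alkyne.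

Two bonds form: C9-C5 joins the carbon of the diazo unit to the alkyne carbon with the methyl group, and N7-C1 joins the end nitrogen to the alkyne carbon with the methoxy group. C9-N8 drops to a single bond, and C5-C1 becomes a double bond. The new ring in the product has five atoms, and neither nitrogen carries a formal charge any more. C9 now bears the ester group, the cyano group, N8 and C5.

The geometries come from B3LYP-D3(BJ)/def2-SVP; the barriers, electronic energies in the gas phase, count from the complex of the two partners. -2.5 kcal/mol: by so much this step's barrier moves from M06-2X/def2-TZVP, 31.7 kcal/mol, to ωB97M-V/def2-TZVP, 29.2 kcal/mol. In its class 54 steps are computed alike, median move -1.5 kcal/mol; the middle eight tenths reach from -2.1 kcal/mol to -1.1 kcal/mol: this step lies under the lower end of that span. What carries over to a next step computed alike is the barrier at M06-2X/def2-TZVP plus the class's median, with an allowance of 0.6 kcal/mol, as an estimate of the barrier at ωB97M-V/def2-TZVP: for eight of ten or more of the counted steps the allowance was enough. Left as they are, this step's two barriers are 2.5 kcal/mol apart; counting the median in, the sum is 30.2 kcal/mol, the distance 1.0 kcal/mol: outside the allowance. This step is one of the 54 steps counted.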